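I start with what the forecaster could see. It had the structures, the level, the medium and the list of bonds that change. It had no number from the calculation: no energy, no length, no bond order. The drawing has to carry the first part, so I read it myself.

Here is the step: `COC[C@@:3]1(F)[CH:7]=[CH:2][C:5]1=O>>COC/[C:3](F)=[CH:7]\[CH:2]=[C:5]=O`

As drawn, from left to right, this step is an electrocyclic ring opening of a cyclobutenone to a vinylketene.

The ring has four atoms: C3, C7, C2 and C5. C5 carries the carbonyl oxygen. C3 carries the fluorine and the methoxymethyl group. C7 and C2 hold the ring double bond. Now the changes. C5-C3 breaks. No bond forms. C7-C3 rises to a double bond. C2-C7 drops to a single bond. C5-C2 rises to a double bond. So the open chain has a ketene end at C5 and a fluorine-bearing alkene end at C3.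

Next I follow the forecaster. It reasoned that the fluorine on C3 would turn outward as the ring opens. The forecaster argued that a lone pair turning outward should mix with the new pi system in a stabilising way. The forecaster concluded that the fluorine should lower the barrier. It expected the carbonyl at C5 to lower the barrier as well. It expected a barrier somewhat below that of a plain four-membered ring opening. The forecaster pictured C5-C3 stretched considerably at the transition state. It expected the twist to be only partly developed there. The forecaster judged that the transition state should be central.

Now I turn to the calculation. I take the geometry, then the bonds, then the energies.

The optimised transition state has a single imaginary frequency of 557i cm-1. That fixes the point I want to look at. I go to the breaking bond. The calculation has C5-C3 at 1.58 Å at the reactant end of the path and C5-C3 at 2.10 Å at the transition state. The forecast of 2.12 Å for C5-C3 came out 0.02 Å too long, which counts as a hit.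

A length is one view of the bond. I want the bond orders too. One convention first: by bond order is meant the Wiberg bond order in the IAO basis, by charge the IAO charge, at B3LYP-D3(BJ)/def2-SVP. I read C5-C3 with a bond order of 0.38 at the transition state. The other three bonds show C5-C2 with a bond order of 1.33, C7-C3 with a bond order of 1.33 and C2-C7 with a bond order of 1.41. C5-C3 has made 60% of its change in bond order. As to the position on the path, the blind forecast that the transition state would be central does not hold: this is a late transition state. Along the path the bonds change in one stage.

I check the two carbons of the breaking bond for charge. The calculation places 0.36 e on C5 at the reactant end of the path and 0.39 e on C5 at the transition state. For the other carbon it places 0.25 e on C3 at the reactant end of the path and 0.19 e on C3 at the transition state.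

Now the energies. One more convention: barriers are counted from the minimum at the reactant end of the path; unless something else is named they are given in electronic energy, in the gas phase, at ωB97M-V/def2-TZVP//B3LYP-D3(BJ)/def2-SVP. I take the two ends of the path first. The computed step carries a reaction energy of -3.3 kcal/mol in electronic energy between the minima at the two ends of the path at ωB97M-V/def2-TZVP//B3LYP-D3(BJ)/def2-SVP in the gas phase. Then the climb itself. In the calculation it comes out as a 26.7 kcal/mol barrier in electronic energy above the minimum at the reactant end of the path at ωB97M-V/def2-TZVP//B3LYP-D3(BJ)/def2-SVP in the gas phase. The blind forecast of 25.0 kcal/mol for the barrier in electronic energy above the minimum at the reactant end of the path at ωB97M-V/def2-TZVP//B3LYP-D3(BJ)/def2-SVP in the gas phase came out 1.7 kcal/mol too low, which counts as a hit.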